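Exam question: what barrier does the step `C=[C:9](C)[C:1]#N.C[NH:5]C>>C[N:5](C)[C:1]#N.C=[CH:9]C` have in two kinds of calculation on one set of geometries, where does it stand among the steps of its class, and what carries over to a next step of that class?

As drawn, C1 is the carbon of a cyano group and is joined to C9, the inner alkene carbon of `C=[C:9](C)[C:1]#N`; C9 also bears a methyl group and, through its double bond, a methylene end. N5 in `C[NH:5]C` bears two methyl groups and H5, its only hydrogen. A carbon-hydrogen bond forms, a carbon-nitrogen bond forms, a carbon-carbon bond breaks and a hydrogen-nitrogen bond breaks: this pattern the step shares with the other members of its class, steps that start from two molecules, all from a public data set, all recomputed alike. The sorting looks at the changing bonds and at which of them share an atom, at nothing beyond in the molecules; the members hold up to 10 non-hydrogen atoms.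

The nitrile is methacrylonitrile and the amine is dimethylamine, and neither carries a formal charge as drawn. C9-C1 breaks and N5-H5 breaks, while N5-C1 forms and H5-C9 forms. At the saddle point C1, C9, H5 and N5 form a ring of four atoms. What is new in `C[N:5](C)[C:1]#N`, dimethylcyanamide, is the N5-C1 bond: N5 now bears the cyano group in place of H5. What is new in `C=[CH:9]C`, propene, is the H5-C9 bond: C9 now bears the former H5 in place of the cyano group.

Electronic energies in the gas phase, barriers from the separated molecules; both levels on geometries from B3LYP-D3(BJ)/def2-SVP. This step's barrier reads 83.3 kcal/mol at B3LYP/def2-SVP and 77.0 kcal/mol at B3LYP-D3(BJ)/def2-SVP, a move by -6.3 kcal/mol. That move has a median of -6.2 kcal/mol in its class (90 steps computed alike) and runs from -7.7 kcal/mol to -4.5 kcal/mol in eight of ten: this step lies inside that span. What carries over to a next step computed alike is the barrier at B3LYP/def2-SVP plus the class's median, with an allowance of 1.7 kcal/mol, as an estimate of the barrier at B3LYP-D3(BJ)/def2-SVP: eight of ten or more of the counted steps lay inside. This step itself: 83.3 kcal/mol at B3LYP/def2-SVP against 77.0 kcal/mol at B3LYP-D3(BJ)/def2-SVP, 6.3 kcal/mol apart; with the median added 77.1 kcal/mol, 0.1 kcal/mol apart: within the allowance. This step belongs to the 90 steps counted.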